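Take the reaction as drawn, `CCC(=O)c1cccc[c:3]1[O:5]/[C:2](C)=[N:8]/C>>CCC(=O)c1cccc[c:3]1[N:8](C)[C:2](C)=[O:5]`, and read off which groups sit on or next to the reacting atoms. As drawn, from left to right, this step is a Chapman rearrangement.

Start on the left: what is attached at C3? This ring carbon of a benzene ring carries O5, and the ring carbon right beside it carries a propanoyl group, a ketone joined to the ring through its carbonyl carbon. Now follow the chain outward from O5. You reach C2, which bears a methyl group. C2 is double-bonded to N8, and N8 bears a methyl group of its own. You are looking at an aryl imidate.

And the right side? You have a tertiary amide there. N8 is the amide nitrogen, and it is joined directly to the ring at C3. C2 and O5 make up the carbonyl of an acetyl group on N8. Each side is one molecule, the atoms on the two sides are the same, and neither side has a formal charge: the two molecules are isomers.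

What is new on the product side? The C3-N8 bond forms, linking the ring carbon to the nitrogen. What is gone? The C3-O5 bond breaks, separating that same ring carbon from the oxygen. Between the two remaining partners, O5-C2 rises to a double bond, and C2-N8 drops to a single bond.

The level is B3LYP-D3(BJ)/def2-SVP in the gas phase, for geometries and harmonic frequencies too; each reaction energy is the difference between the reactant and the product, each at its lowest located minimum: what the product side has, less what the reactant side has; the class is one in which one molecule becomes another; free energies are for ideal gases at 298.15 K, each species at 1 atm. This step's reaction energy is -19.5 kcal/mol in electronic energy and -18.3 kcal/mol in free energy: a correction of +1.2 kcal/mol. The number of molecules stays the same, so translation and nearly all rotation carry over: the entropy term alone comes to +0.6 kcal/mol; beside the entropy term stands +0.6 kcal/mol of zero-point energy and thermal enthalpy. Leaving the class aside and counting all 14,077 computed steps in which one molecule becomes another, none larger than 26 non-hydrogen atoms, around a median of 0.0 kcal/mol, four in five of the corrections lie from -1.7 kcal/mol to +2.8 kcal/mol; a step of an unknown class can go by its electronic reaction energy alone, give or take 2.8 kcal/mol. Counting this class alone, 151 steps give a median correction of +1.0 kcal/mol, four in five between +0.4 kcal/mol and +1.9 kcal/mol; this step's own correction lies inside that range. With the class known, add 1.0 kcal/mol to a further step's electronic reaction energy to get the one in free energy, with a margin of 0.9 kcal/mol, as far as that range reaches from the median; a margin here is on the correction alone, not on the reaction energy's own accuracy. Here the rule by the count of molecules leaves -19.5 kcal/mol as it stands, and the calculation gives -18.3 kcal/mol: a gap of 1.2 kcal/mol, inside that rule's margin of 2.8 kcal/mol. With the class known, -19.5 kcal/mol plus 1.0 kcal/mol comes to -18.5 kcal/mol, which leaves 0.2 kcal/mol to the computed -18.3 kcal/mol, inside the class's margin of 0.9 kcal/mol; here the class's rule comes nearer.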